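`C[c:6]1[n:11][n:3][cH:2][n:5][n:7]1.C1CC1[CH:4]=[CH2:9]>>C[C@@:6]12[N:11]=[N:3][C@@H:2]([N:5]=[N:7]1)[CH2:9][C@H:4]2C1CC1`

`C[c:6]1[n:11][n:3][cH:2][n:5][n:7]1.CC(=O)N[CH:4]=[CH2:9]>>CC(=O)N[C@@H:4]1[C@:6]2(C)[N:11]=[N:3][C@@H:2]([N:5]=[N:7]2)[CH2:9]1`

One class holds both reactions shown: taken from left to right as drawn, either one is a Diels-Alder reaction of an azine with an alkene or allene.

Both reactions have the same azine on the left-hand side: a six-membered ring running C6, N11, N3, C2, N5, N7, with a methyl group on C6 and a hydrogen on C2. Beside it stands an alkene, in which C4 carries one substituent and C9 is a methylene end. The right-hand side of each reaction is one bicyclic molecule, with C6 and C2 as bridgeheads linked by three bridges of two atoms each: N11 and N3, N7 and N5, C4 and C9. Two bonds form, C6-C4 and C2-C9. C4-C9 drops to a single bond. N11-N3 and N7-N5 rise to double bonds, while C6-N11, C6-N7, N3-C2 and N5-C2 drop to single bonds. The one group that is changed is the substituent on C4: a cyclopropyl group, bound through a ring carbon, in the cyclopropyl member, and an acetamido group, bound through its nitrogen, in the acetamido member. On both sides of each reaction this group sits directly on C4, an atom whose bonds change. On the right-hand side, C4 is bonded to C6 and C9, and the group stands next to these two atoms.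

One definition serves both members: right-hand side less left-hand side, taken between the separate, relaxed molecules of the two sides; the same structures, those optimised at B3LYP-D3(BJ)/def2-SVP, are used at both levels; lower means more negative or less positive, and a lower member is named only where the two differ by more than 1.0 kcal/mol; the four reaction energies are electronic energies, computed for the gas phase. Taken at B3LYP-D3(BJ)/def2-SVP, the reaction energy is -22.2 kcal/mol in the cyclopropyl member's case and -19.1 kcal/mol in the acetamido member's: the cyclopropyl member is lower in reaction energy by 3.1 kcal/mol. The cyclopropyl member has a reaction energy of -25.9 kcal/mol at ωB97M-V/def2-TZVP, the acetamido member one of -22.9 kcal/mol, so that the cyclopropyl member lies 3.0 kcal/mol lower. The difference, the acetamido member's reaction energy less the cyclopropyl member's, is itself a reaction energy: that of a formal exchange, the acetamido member's reaction run forwards and the cyclopropyl member's run backwards. The step from B3LYP-D3(BJ)/def2-SVP to ωB97M-V/def2-TZVP changes the reaction energy of the cyclopropyl member by -3.7 kcal/mol and that of the acetamido member by -3.8 kcal/mol; the difference between the two changes by 0.1 kcal/mol, from +3.1 kcal/mol to +3.0 kcal/mol. For 319 counted pairs from 277 reactions of the class, by size, reaction energies shift by 3.7 kcal/mol in the median and differences change by 0.6 kcal/mol; eight in ten differences change by no more than 1.2 kcal/mol; a lower member can be named at B3LYP-D3(BJ)/def2-SVP in 233 pairs: at ωB97M-V/def2-TZVP the same member is lower in 198, the other in 1, and the call is too close in 34; this pair was itself counted for the class. On a further pair from this class, estimate the difference at ωB97M-V/def2-TZVP by the one at B3LYP-D3(BJ)/def2-SVP; eight times out of ten the two lie within 1.2 kcal/mol; the lower member stays the lower in 198 of 233 pairs that can be ranked; for a single reaction energy the median shift is 3.7 kcal/mol: at least twice a difference's 0.6 kcal/mol; agreement between the two settings is counted; the accuracy of either level is a separate matter. The rule, applied to this pair, misses by 0.1 kcal/mol, within the 1.2 kcal/mol allowed; at B3LYP-D3(BJ)/def2-SVP as at ωB97M-V/def2-TZVP, the lower reaction energy belongs to the cyclopropyl member.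

How often such an estimate holds was counted on some computed cases of the class; for further cases it may hold less often.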